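`C/[N:8]=[N+:6](\C)[N-:1]C(=O)C(F)(F)F.c1ccc([C:2]#[CH:3])nc1`

Two bonds have to be made: N8-C3 and N1-C2. I read them off the drawn step, `C/[N:8]=[N+:6](\C)[N-:1]C(=O)C(F)(F)F.c1ccc([C:2]#[CH:3])nc1>>C[N:8]1[N:6](C)[N:1](C(=O)C(F)(F)F)[C:2](c2ccccn2)=[CH:3]1`. Nothing has to break outright. N8-N6 drops to a single bond. C3-C2 goes from a triple bond to a double bond.

I check the atoms one by one. N8 carries a methyl group. N6 carries a methyl group and the formal plus charge. N1 carries the formal minus charge and the trifluoroacetyl group. C3 is the alkyne end with its hydrogen, and C2 carries the pyridine ring. So N8 bonds to C3, N1 bonds to C2, and the three nitrogens and two alkyne carbons close into a five-membered ring.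

The step drawn here, read from left to right, is a 1,3-dipolar cycloaddition of an azimine to an alkyne.

Now the geometries. The saddle point and the minima on both sides were optimised at B3LYP-D3(BJ)/def2-SVP, in gas phase. Every other level I use is a single point on those geometries. Three questions stay open. How high is the barrier? What does the reaction energy come to? How far do these numbers differ from level to level?

What follows is electronic energy at B3LYP-D3(BJ)/def2-SVP in the gas phase wherever nothing else is named, with each barrier counted from the separated molecules.

I begin at the level of the geometry. The calculation gives a 3.9 kcal/mol barrier in electronic energy above the separated molecules at B3LYP-D3(BJ)/def2-SVP in the gas phase. For the whole step I write down a reaction energy in electronic energy between the separate, relaxed molecules of the two sides at B3LYP-D3(BJ)/def2-SVP in the gas phase that comes to -68.4 kcal/mol.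

Now one basis set after another. I keep the functional and swap the basis set. This single point gives a 9.9 kcal/mol barrier in electronic energy above the separated molecules at B3LYP-D3(BJ)/def2-TZVP//B3LYP-D3(BJ)/def2-SVP in the gas phase. For the whole step I now have a reaction energy in electronic energy between the separate, relaxed molecules of the two sides at B3LYP-D3(BJ)/def2-TZVP//B3LYP-D3(BJ)/def2-SVP in the gas phase that comes to -56.4 kcal/mol. In electronic energy in the gas phase, the change from B3LYP-D3(BJ)/def2-SVP to B3LYP-D3(BJ)/def2-TZVP//B3LYP-D3(BJ)/def2-SVP raises the barrier, counted from the separated molecules, by 6.0 kcal/mol.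

Next comes a different functional, with the basis set of that last single point. Here the saddle point carries a 10.7 kcal/mol barrier in electronic energy above the separated molecules at ωB97M-V/def2-TZVP//B3LYP-D3(BJ)/def2-SVP in the gas phase. The step as a whole comes with a reaction energy in electronic energy between the separate, relaxed molecules of the two sides at ωB97M-V/def2-TZVP//B3LYP-D3(BJ)/def2-SVP in the gas phase that comes to -64.6 kcal/mol. In electronic energy in the gas phase, the change from B3LYP-D3(BJ)/def2-SVP to ωB97M-V/def2-TZVP//B3LYP-D3(BJ)/def2-SVP raises the barrier, counted from the separated molecules, by 6.8 kcal/mol.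

One level remains. It returns to the basis set of the geometry and changes the functional once again. The same saddle point now carries a 7.3 kcal/mol barrier in electronic energy above the separated molecules at ωB97X-D/def2-SVP//B3LYP-D3(BJ)/def2-SVP in the gas phase. Across the whole step I get a reaction energy in electronic energy between the separate, relaxed molecules of the two sides at ωB97X-D/def2-SVP//B3LYP-D3(BJ)/def2-SVP in the gas phase that comes to -74.4 kcal/mol. In electronic energy in the gas phase, the change from B3LYP-D3(BJ)/def2-SVP to ωB97X-D/def2-SVP//B3LYP-D3(BJ)/def2-SVP raises the barrier, counted from the separated molecules, by 3.4 kcal/mol.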